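Bonds to make and break: in `COC(=O)C[C:5]([C-:6](C#N)[N+:1](C1CC1)=[CH2:4])=[O:9]>>COC(=O)C[C:5]1=[C:6](C#N)[N:1](C2CC2)[CH2:4][O:9]1`, C4-O9 forms, and no bond breaks outright. O9 is the carbonyl oxygen on C5, and C4 is the methylene end of the double bond to N1.

N1-C4 drops to a single bond and C5-O9 drops to a single bond, while C6-C5 rises to a double bond. The reactant as drawn carries a plus charge on N1 and a minus charge on C6; the product as drawn carries no formal charge. The atoms C4, O9, C5, C6 and N1 make up a ring of five atoms in the product. The cyano group stays on C6, and the ester arm stays on C5. As drawn, from left to right, this step is a ring closure of an acyl azomethine ylide to a 4-oxazoline.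

How high is the saddle point between these two structures, and what is the energy of the step as a whole? The saddle point and the minima on both sides were optimised at B3LYP-D3(BJ)/def2-SVP. For the energies, the level is B3LYP-D3(BJ)/def2-SVP in the gas phase, the energies are given in electronic energy and a barrier is counted from the reactant at its lowest located minimum, unless something else is named. The calculation finds an 8.4 kcal/mol barrier at B3LYP-D3(BJ)/def2-SVP in the gas phase, in electronic energy, above the reactant at its lowest located minimum. For the ring closure it yields a reaction energy of -4.3 kcal/mol at B3LYP-D3(BJ)/def2-SVP in the gas phase, in electronic energy, between the reactant and the product, each at its lowest located minimum.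

Each further level is a single point on those same geometries. What does B3LYP/def2-SVP give, with its basis set unchanged? On those geometries the step has a 9.7 kcal/mol barrier at B3LYP/def2-SVP//B3LYP-D3(BJ)/def2-SVP in the gas phase, in electronic energy, above the reactant at its lowest located minimum. For the ring closure it comes to a reaction energy of -6.8 kcal/mol at B3LYP/def2-SVP//B3LYP-D3(BJ)/def2-SVP in the gas phase, in electronic energy, between the reactant and the product, each at its lowest located minimum. In electronic energy in the gas phase, the change from B3LYP-D3(BJ)/def2-SVP to B3LYP/def2-SVP//B3LYP-D3(BJ)/def2-SVP raises the barrier, counted from the reactant at its lowest located minimum, by 1.3 kcal/mol.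

Another functional on that basis set is the next question: what does ωB97X-D/def2-SVP give? The computed value is a 7.6 kcal/mol barrier at ωB97X-D/def2-SVP//B3LYP-D3(BJ)/def2-SVP in the gas phase, in electronic energy, above the reactant at its lowest located minimum. The step itself has a reaction energy of -10.0 kcal/mol at ωB97X-D/def2-SVP//B3LYP-D3(BJ)/def2-SVP in the gas phase, in electronic energy, between the reactant and the product, each at its lowest located minimum. In electronic energy in the gas phase, the change from B3LYP-D3(BJ)/def2-SVP to ωB97X-D/def2-SVP//B3LYP-D3(BJ)/def2-SVP moves the barrier, counted from the reactant at its lowest located minimum, by 0.8 kcal/mol: the two values count as about the same.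

Now the basis set changes as well as the functional. Where does M06-2X/6-311+G(d,p) place the saddle point? On those geometries the answer is a 10.2 kcal/mol barrier at M06-2X/6-311+G(d,p)//B3LYP-D3(BJ)/def2-SVP in the gas phase, in electronic energy, above the reactant at its lowest located minimum. The ring closure comes with a reaction energy of -8.6 kcal/mol at M06-2X/6-311+G(d,p)//B3LYP-D3(BJ)/def2-SVP in the gas phase, in electronic energy, between the reactant and the product, each at its lowest located minimum. In electronic energy in the gas phase, the change from B3LYP-D3(BJ)/def2-SVP to M06-2X/6-311+G(d,p)//B3LYP-D3(BJ)/def2-SVP raises the barrier, counted from the reactant at its lowest located minimum, by 1.8 kcal/mol.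

One level remains, and it has a basis set of its own too: what does ωB97M-V/def2-TZVP give? On the same geometries there comes out a 7.4 kcal/mol barrier at ωB97M-V/def2-TZVP//B3LYP-D3(BJ)/def2-SVP in the gas phase, in electronic energy, above the reactant at its lowest located minimum. For the step as a whole there stands a reaction energy of -10.4 kcal/mol at ωB97M-V/def2-TZVP//B3LYP-D3(BJ)/def2-SVP in the gas phase, in electronic energy, between the reactant and the product, each at its lowest located minimum. In electronic energy in the gas phase, the change from B3LYP-D3(BJ)/def2-SVP to ωB97M-V/def2-TZVP//B3LYP-D3(BJ)/def2-SVP moves the barrier, counted from the reactant at its lowest located minimum, by 1.0 kcal/mol: the two values count as about the same.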